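Student: I have the two partners and the ring they give, so how do I walk through this step, and how high is the way over?

Tutor: Two bonds have to be made in `C/[N+:5]([CH2-:1])=[CH:3]/C.C[C:9]#[C:7]CO>>C[N:5]1[CH2:1][C:9](C)=[C:7](CO)[C@@H:3]1C`: C3-C7 and C1-C9. No drawn bond breaks. C3-N5 drops to a single bond, and C7-C9 goes from a triple bond to a double bond. Let us read the structures slowly. On the left stands `[CH2-:1]/[N+:5](C)=[CH:3]\C`. Its nitrogen, N5, carries a methyl group and the formal positive charge. C1 is a methylene end with the formal negative charge, and it is bonded to N5. C3 is joined to N5 by the double bond, and it carries one hydrogen and a methyl group. The other partner is `C[C:9]#[C:7]CO`. Its triple bond joins C7 and C9. C9 carries a methyl group, and C7 carries the hydroxymethyl group. So C1 has to bond to C9, and C3 has to bond to C7. Drawn that way, N5, C1, C9, C7 and C3 close into a five-membered ring, and the product `C[C:9]1=[C:7](CO)[C@H:3](C)[N:5](C)[CH2:1]1` carries no formal charges. The double bond of that ring lies between C7 and C9, and N5 keeps its methyl group.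

As drawn, from left to right, this step is a 1,3-dipolar cycloaddition of an azomethine ylide to an alkyne.

For all that comes now, the level is B3LYP-D3(BJ)/def2-SVP in the gas phase and the energies are given in electronic energy, unless something else is named; a barrier is counted from the complex of the two partners. On the bonds, by bond order is meant the Wiberg bond order in the IAO basis, by charge the IAO charge. The path has a single stage.

That leaves three things to find out: where along the path the transition state lies, how high it stands, and how far the bonds have changed there. Keep your eye on the atom pairs named above, C3 with C7 and C1 with C9, at a point on the climb. 26% into the stretch of the path in which the bonds change, the electronic energy at B3LYP-D3(BJ)/def2-SVP in the gas phase stands at 5.6 kcal/mol above the complex of the two partners; C3-C7 is 2.52 Å long (bond order 0.17), C1-C9 is 2.50 Å long (0.20).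

Where does the transition state lie? The transition state lies at 29% of the stretch of the path in which the bonds change.

How high does it stand? The calculation gives a barrier of 5.7 kcal/mol in electronic energy above the complex of the two partners at B3LYP-D3(BJ)/def2-SVP in the gas phase. Next to it stands a barrier of 6.9 kcal/mol in electronic energy above the complex of the two partners at ωB97M-V/def2-TZVP//B3LYP-D3(BJ)/def2-SVP in the gas phase.

How far have the bond changes come at the transition state? Judged by how far the bond changes have come at the transition state, 21% on average (under 40% early, over 60% late), the transition state is early; the per cent of the stretch says where it lies on the way, which is another measure.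

Stay with C3 and C7, and with C1 and C9, and move on along the path. 49% into the stretch of the path in which the bonds change, the electronic energy at B3LYP-D3(BJ)/def2-SVP in the gas phase stands at 0.8 kcal/mol above the complex of the two partners; C3-C7 is 2.26 Å long (bond order 0.44), C1-C9 is 2.17 Å long (0.49). The point at 49% of that stretch is not the path's end: its energy stands 76.7 kcal/mol above the minimum at the product end of the path. The step as a whole has a -75.9 kcal/mol reaction energy in electronic energy between the minima at the two ends of the path at B3LYP-D3(BJ)/def2-SVP in the gas phase.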